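Bonds to make and break in `Cl[C:5]1=[C:1](c2ncco2)[O:3][C:8](=[O:7])[C:6]1=[O:10]>>[O+:7]#[C-:8].Cl[C:5]([C:1](c1ncco1)=[O:3])=[C:6]=[O:10]`: O3-C8 breaks, C8-C6 breaks, and no pair of atoms in the drawing gets a new bond. As drawn, from left to right, this step is a loss of carbon monoxide from a furan-2,3-dione to an alpha-oxoketene.

The reactant `Cl[C:5]1=[C:1](c2ncco2)[O:3][C:8](=[O:7])[C:6]1=[O:10]` is a five-membered ring of four carbons and one oxygen, read round as C1, O3, C8, C6, C5. C8 carries O7 as a carbonyl oxygen and stands between the ring oxygen O3 and C6. C6 carries O10 as a second carbonyl oxygen and is bonded to C5. C5 bears the chlorine and has its double bond to C1. C1 holds O3 and bears the oxazole ring, attached through the oxazole carbon that lies between that ring's nitrogen and oxygen. Neither the oxazole ring nor the carbon-chlorine bond takes part in any of the bond changes.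

Breaking O3-C8 and C8-C6 takes C8 out of the ring with O7 still on it. That pair is one product, carbon monoxide, `[C-:8]#[O+:7]`, in which C8-O7 rises to a triple bond. The remaining atoms form the open chain `Cl[C:5]([C:1](c1ncco1)=[O:3])=[C:6]=[O:10]`. In it, O3-C1 rises to a double bond, C5-C1 drops to a single bond, and C6-C5 rises to a double bond. C1 is now a ketone carbon bearing the oxazole ring. C5 has its chlorine and stands between C1 and C6. C6 is the ketene carbon, with O10 drawn doubly bonded to it on both sides of the arrow.

Geometries from B3LYP-D3(BJ)/def2-SVP; on them electronic energies in the gas phase, barriers from the reactant at its lowest located minimum. This step's barrier reads 33.6 kcal/mol at M06-2X/def2-TZVP and 32.2 kcal/mol at ωB97M-V/def2-TZVP, a move by -1.4 kcal/mol. The class's own record, 219 steps computed alike: a median move of -1.0 kcal/mol, eight of ten from -1.5 kcal/mol to -0.4 kcal/mol: this step lies inside that span. For a next step of this class computed alike: add the class's median to the barrier at M06-2X/def2-TZVP and allow for 0.6 kcal/mol: so near the sum came to the barrier at ωB97M-V/def2-TZVP in eight of ten or more of these steps. For this step too the sum came within the allowance: 32.6 kcal/mol, 0.4 kcal/mol from its barrier at ωB97M-V/def2-TZVP.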